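Trace the step `C[CH2:9][OH:4].C[C:2](Cc1ccccn1)=[O:1]>>C[CH:9]=[O:4].C[C@@H:2](Cc1ccccn1)[OH:1]` from its reactant end to its product end, and state where its transition state lies and how high it stands.

At the reactant end there are two molecules, `C[CH2:9][OH:4]` and `C[C:2](=[O:1])Cc1ccccn1`, and every bond is as drawn on the left. In the first molecule, C9 is the carbon that bears the oxygen O4; C9 also carries a methyl group and the hydrogen H9, and O4 carries the hydrogen H4. In the second molecule, C2 is a carbonyl carbon, double-bonded to O1; it carries a methyl group and a methylene group, and the methylene group links it to a pyridine ring. The ring holds six atoms, one of them nitrogen, and it takes part in none of the drawn bond changes.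

Comparing the two sides of the drawing, H9 moves from C9 to C2, and H4 moves from O4 to O1. H9-C9 and O4-H4 break; H9-C2 and H4-O1 form. C9-O4 rises to a double bond, and C2-O1 drops to a single bond. The right side of the drawing holds `C[CH:9]=[O:4]`, where C9 is the carbonyl carbon, and `C[C@H:2]([OH:1])Cc1ccccn1`, where C2 bears a methyl group, the methylene group, the former H9 and O1, with the former H4 on O1.

The step drawn here, read from left to right, is an uncatalysed transfer of two hydrogens from an alcohol to a carbonyl group. The path runs in one stage.

Two conventions apply from here on. Energies are given in electronic energy at B3LYP-D3(BJ)/def2-SVP in the gas phase and a barrier is counted from the complex of the two partners, unless something else is named. Further, the bond orders are of Wiberg's kind, in the IAO basis.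

Begin with the four bonds at H9 and H4: once 3% of the stretch of the path in which the bonds change lies behind, the electronic energy at B3LYP-D3(BJ)/def2-SVP in the gas phase has come to 14.6 kcal/mol above the complex of the two partners; H9-C2 measures 1.87 Å (bond order 0.06), H4-O1 measures 1.62 Å (0.11), H9-C9 measures 1.10 Å (0.88), O4-H4 measures 0.98 Å (0.76).

Where does the transition state lie? The transition state comes at 46% of the stretch of the path in which the bonds change. How far have the bond changes come there? Judged by how far the bond changes have come at the transition state, 49% on average (under 40% early, over 60% late), the transition state is central; the per cent of the stretch says where it lies on the way, which is another measure. How high does the transition state stand? The calculation gives a barrier that comes to 32.5 kcal/mol above the complex of the two partners, in electronic energy at B3LYP-D3(BJ)/def2-SVP in the gas phase. Beside it stands a barrier that comes to 36.2 kcal/mol above the complex of the two partners, in electronic energy at ωB97M-V/def2-TZVP//B3LYP-D3(BJ)/def2-SVP in the gas phase.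

Turn again to H9 and H4: once 51% of the stretch of the path in which the bonds change lies behind, the electronic energy at B3LYP-D3(BJ)/def2-SVP in the gas phase has come to 30.4 kcal/mol above the complex of the two partners; H9-C2 measures 1.25 Å (bond order 0.58), H4-O1 measures 1.09 Å (0.56), H9-C9 measures 1.42 Å (0.33), O4-H4 measures 1.30 Å (0.31). At 51% of that stretch the path is not yet at its end: the energy there lies 26.9 kcal/mol above the minimum at the product end of the path. The path has a 3.5 kcal/mol reaction energy between the minima at the two ends of the path, in electronic energy at B3LYP-D3(BJ)/def2-SVP in the gas phase.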